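The question is which bonds change in `O=[C:9]1[CH2:4][CH:1]=[C:2](c2cccc(Cl)c2)[CH2:6][O:8]1>>O=[C:9]=[O:8].Clc1cccc([C:2]([CH:1]=[CH2:4])=[CH2:6])c1`, and how high the barrier of that step comes out in the calculation. C2 carries a chlorophenyl group, with the chlorine meta to the point of attachment, and C2 is one end of the ring double bond C1-C2. The other end, C1, bears a single hydrogen. A methylene group stands next to each end of that double bond: C4 is bonded to C1, and C6 is bonded to C2. C4 is also bonded to the carbonyl carbon C9, and C6 to the ester oxygen O8.

As drawn, from left to right, this step is a retro-hetero-Diels-Alder loss of carbon dioxide from a 3,6-dihydro-2-pyranone to a diene.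

The reactant is one ring of six atoms, running C9, C4, C1, C2, C6, O8 and back to C9, with the ester group built into it. The step turns this one molecule into two. Two bonds break, both of them in the ring: C4-C9 on the carbonyl side and C6-O8 on the oxygen side. O8-C9 rises to a double bond, and C9 now stands between two doubly bonded oxygens in carbon dioxide. In the carbon chain, C4-C1 rises to a double bond, C2-C6 rises to a double bond, and C1-C2 drops to a single bond. The open diene has methylene ends at C4 and C6, a single hydrogen on C1, and the chlorophenyl group on the inner carbon C2. No bond of the chlorophenyl group is among those that change.

The geometries come from B3LYP-D3(BJ)/def2-SVP; the barriers, electronic energies in the gas phase, count from the reactant at its lowest located minimum. Between M06-2X/def2-TZVP and ωB97M-V/def2-TZVP this step's barrier moves by -1.5 kcal/mol: from 47.7 kcal/mol to 46.2 kcal/mol. Over 476 steps of the class, computed alike, that change has a median of -1.4 kcal/mol; its middle eight tenths run from -1.8 kcal/mol to -0.9 kcal/mol: this step lies inside that span. The barrier at M06-2X/def2-TZVP with the class's median added came within 0.5 kcal/mol of the barrier at ωB97M-V/def2-TZVP in eight of ten or more of these steps: allow for as much on a next step of the class. On this step itself 47.7 kcal/mol with the median added gives 46.3 kcal/mol, 0.1 kcal/mol from the 46.2 kcal/mol at ωB97M-V/def2-TZVP: within that allowance.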